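I start with the drawing and go round the ring atom by atom. The reactant `c1ccc([C:7]2=[N:3][C@H:4](c3cccnc3)[CH2:6]2)cc1` is a ring of four atoms, three carbons and one nitrogen. C7 carries a phenyl group and a double bond to N3. C4 carries a pyridine ring and one hydrogen. C6 is a plain methylene with two hydrogens, joined to both C4 and C7. N3 has no substituent at all, only its two ring neighbours. Good. I know what stands where.

Now I write the change out: `c1ccc([C:7]2=[N:3][C@H:4](c3cccnc3)[CH2:6]2)cc1>>c1ccc([C:7](/[N:3]=[CH:4]\c2cccnc2)=[CH2:6])cc1`. Nothing enters and nothing leaves. Reactant and product have the same atoms. C6-C4 breaks, and the ring opens. C6-C7 rises to a double bond. N3-C4 rises to a double bond. C7-N3 drops to a single bond. I count one bond broken, none formed and three bonds with a new order. The product is an open chain. It has a methylene end on C7, the phenyl group still on C7, then N3, then C4 with its pyridine ring.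

Where is the fork? The list of bonds gives me none. Both paths change the same four bonds. The fork lies in the new N3-C4 double bond, and it goes by name. In `[CH2:6]=[C:7](/[N:3]=[CH:4]\c1cccnc1)c1ccccc1`, the Z-imine, C7 and the pyridine ring stand on the same side of that bond. In `C=C(/N=C/c1cccnc1)c1ccccc1`, the E-imine, they stand on opposite sides. The second path starts from `c1ccc([C:7]2=[N:3][C@@H:4](c3cccnc3)[CH2:6]2)cc1`. Its drawing differs from the other reactant in the stereo mark at C4 alone: the two are mirror images, and either enantiomer can take either path. Its reaction is `c1ccc([C:7]2=[N:3][C@@H:4](c3cccnc3)[CH2:6]2)cc1>>c1ccc([C:7](/[N:3]=[CH:4]/c2cccnc2)=[CH2:6])cc1`.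

I fix my questions now. How high is the barrier on each path? Which path has the lower one? What differs at the two transition states? How do the two products compare?

Energies come next. I commit to one convention: energies are given in electronic energy at ωB97M-V/def2-TZVP//B3LYP-D3(BJ)/def2-SVP in the gas phase, unless something else is named, and a barrier is counted from the reactant at its lowest located minimum.

I take the heights of the two saddle points side by side. From the Z-imine path to the E-imine path the barrier in electronic energy above the reactant at its lowest located minimum at ωB97M-V/def2-TZVP//B3LYP-D3(BJ)/def2-SVP in the gas phase goes down by 8.6 kcal/mol, from 39.9 kcal/mol to 31.3 kcal/mol. On those two barriers, the E-imine path is favoured over the Z-imine path, of the paths computed.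

Now I look inside the two transition states. I need the terms for that. Bond orders are Wiberg bond orders in the IAO basis and charges are IAO charges, at B3LYP-D3(BJ)/def2-SVP. Where on the path does each saddle point stand? The transition state is central in both paths. Next I ask about C6 and C4, the two ends of the breaking bond. I begin with the methylene carbon. The charge on C6 at the Z-imine transition state, -0.34 e, and that at the E-imine transition state, -0.35 e, are about the same. Then I turn to the carbon that carries the pyridine ring. The calculation has 0.06 e on C4 at the Z-imine transition state and 0.04 e on C4 at the E-imine transition state.

I move on to the other side of each path. The two products have the same atoms and the same bonds as drawn. They differ at the N3-C4 double bond alone. How does each one stand against its reactant? The reaction energy in electronic energy between the separate, relaxed molecules of the two sides at ωB97M-V/def2-TZVP//B3LYP-D3(BJ)/def2-SVP in the gas phase on the E-imine path, -2.4 kcal/mol, is lower than that on the Z-imine path, 2.2 kcal/mol.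

One last look. I read the two barriers once more, from the method that made the geometries. The barrier in electronic energy above the reactant at its lowest located minimum at B3LYP-D3(BJ)/def2-SVP in the gas phase on the E-imine path, 27.3 kcal/mol, is lower than that on the Z-imine path, 35.1 kcal/mol.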